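`[CH:3]#[N+:7][O-:5].C[C:6]1=[CH:4]CCC1=O`

What happens to the two new bonds of this ring closure when the methyl group on C6 gives way to a methoxy group? The methyl member is `[CH:3]#[N+:7][O-:5].C[C:6]1=[CH:4]CCC1=O>>C[C@@:6]12C(=O)CC[C@@H:4]1[O:5][N:7]=[CH:3]2`. The methoxy member starts from `CO[C:6]1=[CH:4]CCC1=O` in place of `C[C:6]1=[CH:4]CCC1=O`, with the same partner `[CH:3]#[N+:7][O-:5]`. Two bonds form, C3-C6 and O5-C4, while C6-C4 drops to a single bond and C3-N7 drops from a triple to a double bond. The varied group sits directly on C6, an atom that takes on one of the new bonds, while C4 at the other end of the ring double bond carries a hydrogen.

Before any distance can mean anything, the barriers have to be known. Does the group change them at all, and in which direction? Energies need a convention, and here energies are given in electronic energy at ωB97M-V/def2-TZVP//B3LYP-D3(BJ)/def2-SVP in the gas phase, unless something else is named, and a barrier is counted from the separated molecules. Set side by side in the calculation, going from the methyl member to the methoxy member raises the barrier in electronic energy above the separated molecules at ωB97M-V/def2-TZVP//B3LYP-D3(BJ)/def2-SVP in the gas phase by 3.7 kcal/mol, from 14.7 kcal/mol to 18.4 kcal/mol.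

Now the transition states, one bond at a time. The varied group stands on C6. The bond to ask about next is C3-C6. How long is it in each member? In the computed structures, C3-C6 at the transition state of the methyl member, 2.18 Å, is shorter than that bond at the transition state of the methoxy member, 2.24 Å. That leaves C4 and its bond to O5. How long is that one? Here O5-C4 at the transition state of the methoxy member, 2.17 Å, is shorter than that bond at the transition state of the methyl member, 2.28 Å.

A length tells where two atoms stand. What has to be known besides is how much of each bond's change has happened at that point, and for this bond orders are Wiberg bond orders in the IAO basis, at B3LYP-D3(BJ)/def2-SVP. Do the members part on that measure? The two members are about the same in the share of its change in bond order that C3-C6 has made and the share of its change in bond order that O5-C4 has made, all at the transition state. And within the methoxy member, how do the two new bonds stand against each other? At the transition state of the methoxy member, O5-C4 and C3-C6 are about equally far along. Where on the path do these structures lie? By the same measure, the transition state is early in both members.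

A sceptic also wants to see where the step ends. In the calculation, the reaction energy in electronic energy between the separate, relaxed molecules of the two sides at ωB97M-V/def2-TZVP//B3LYP-D3(BJ)/def2-SVP in the gas phase for the methoxy member, -39.6 kcal/mol, is higher than that for the methyl member, -43.8 kcal/mol. The same comparison of barriers can be made with a second set of energies on the same structures, and there the barrier in electronic energy above the separated molecules at B3LYP-D3(BJ)/def2-SVP in the gas phase for the methyl member, 10.6 kcal/mol, is lower than that for the methoxy member, 13.0 kcal/mol.

And the O5-C4 distance at the transition state, beside the barrier?

In this pair the lower barrier in electronic energy above the separated molecules at ωB97M-V/def2-TZVP//B3LYP-D3(BJ)/def2-SVP in the gas phase goes with the longer O5-C4 distance at the transition state.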